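`C[Se:4]c1ncco1.CC(C)[C:2](=[O:7])[O:1][OH:6]`

Selenium and peracid, notes for later. Two bonds to make, Se4-O6 and H6-O7, and two to break, O6-H6 and O6-O1. The reaction as drawn: `C[Se:4]c1ncco1.CC(C)[C:2](=[O:7])[O:1][OH:6]>>C[Se@:4](c1ncco1)=[O:6].CC(C)[C:2]([OH:7])=[O:1]`. The step drawn here, read from left to right, is an oxidation of a selenide to the selenoxide by a peracid.

Read the left side. Se4 carries a methyl group and a ring carbon. The ring itself is five-membered, with one nitrogen and one oxygen in it. In the peracid, C2 carries an isopropyl group, the doubly bonded O7 and the singly bonded O1. O1 is joined to O6, and O6 holds H6. On the right side, O6 has left O1, has given up H6 and is doubly bonded to Se4, which keeps its methyl group and its ring. H6 ends on O7. O1 and O7 end as the two oxygens of the acid on C2, which still carries the isopropyl group. On that side, O1-C2 rises to a double bond and C2-O7 drops to a single bond. O6 stands in three of the four bonds to track, H6 in two of them.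

Conventions: by bond order is meant the Wiberg bond order in the IAO basis, by charge the IAO charge. Likewise, what follows is electronic energy at B3LYP-D3(BJ)/def2-SVP in the gas phase, with each barrier counted from the complex of the two partners, wherever nothing else is named.

Now the atoms Se4, O6, O1 and H6 on the computed path: the point at 3% of the stretch of the path in which the bonds change has an electronic energy at B3LYP-D3(BJ)/def2-SVP in the gas phase of 9.7 kcal/mol above the complex of the two partners, with 2.59 Å for Se4-O6 (bond order 0.08), 1.76 Å for H6-O7 (0.09), 0.99 Å for O6-H6 (0.75), 1.46 Å for O6-O1 (0.90).

Do the bonds change together or one after the other? Along the path Se4-O6 changes before H6-O7, and along the path O6-H6 lags behind O6-O1. Along the path H6-O7 and O6-H6 change together. At what place on the path does each bond pass the middle of its change? O6-O1 has made half of its change by 45% of the stretch of the path in which the bonds change, and Se4-O6 has made half of its change by 57% of that stretch. H6-O7 has made half of its change by 88% of that stretch, and O6-H6 has made half of its change by 89% of that stretch. The path has a single stage.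

Where does the transition state lie? The transition state lies at 45% of the stretch of the path in which the bonds change. How far along are the bonds there? At the transition state the four forming and breaking bonds stand, on average, at 28% of their change in bond order; under 40% counts as early and over 60% as late, so it is early; the per cent of the stretch measures something else, the place on the way. Which bonds have moved further at that saddle point? O6-O1 is further along than O6-H6 at the transition state, and at the transition state, H6-O7 is less advanced than Se4-O6. How high does it stand? The calculation finds a barrier of 16.4 kcal/mol in electronic energy above the complex of the two partners at B3LYP-D3(BJ)/def2-SVP in the gas phase. Beside it stands a barrier of 24.8 kcal/mol in electronic energy above the complex of the two partners at ωB97M-V/def2-TZVP//B3LYP-D3(BJ)/def2-SVP in the gas phase.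

Se4-O6 and O6-O1 are the two bonds to read at the saddle point: the point at 45% of the stretch of the path in which the bonds change has an electronic energy at B3LYP-D3(BJ)/def2-SVP in the gas phase of 16.4 kcal/mol above the complex of the two partners, with 2.19 Å for Se4-O6 (bond order 0.45), 1.66 Å for H6-O7 (0.14), 1.01 Å for O6-H6 (0.72), 1.85 Å for O6-O1 (0.48).

From the point at 45% of that stretch the energy has 46.7 kcal/mol yet to fall to the minimum at the product end of the path. The step has a reaction energy of -30.3 kcal/mol in electronic energy between the minima at the two ends of the path at B3LYP-D3(BJ)/def2-SVP in the gas phase.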